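`CC(C)/[CH:7]=[S+:5]/[O-:9].C[C:1](C)=[CH:2]C=O`

The ring of five reacting atoms in which the bonds change at the saddle point, C7, S5, O9, C2 and C1, belongs to the reaction `CC(C)/[CH:7]=[S+:5]/[O-:9].C[C:1](C)=[CH:2]C=O>>CC(C)[C@@H:7]1[S:5][O:9][C@H:2](C=O)[C:1]1(C)C`. The step drawn here, read from left to right, is a 1,3-dipolar cycloaddition of a sulfine (a thiocarbonyl oxide) to an alkene. This sulfine has two forms, and this step starts from the one with the larger group on carbon across from the oxygen; its barrier and reaction energy count from that form alone. In the sulfine `CC(C)/[CH:7]=[S+:5]/[O-:9]`, C7 bears one hydrogen and an isopropyl group and is double-bonded to S5; S5 carries the formal positive charge and a single bond to O9, and O9 carries the formal negative charge. In the alkene `C[C:1](C)=[CH:2]C=O`, C1 bears two methyl groups and is double-bonded to C2, and C2 bears one hydrogen and the formyl group. The carbon end of the sulfine, C7, is joined to C1, and its oxygen end, O9, is joined to C2: C7-C1 forms and O9-C2 forms in the same step. C7-S5 drops to a single bond, and C1-C2 drops to a single bond. The product `CC(C)[C@@H:7]1[S:5][O:9][C@H:2](C=O)[C:1]1(C)C` is a neutral five-membered ring with sulfur and oxygen adjacent, in which C7 and C2 are stereocentres as drawn. The transition state is endo, with the formyl group as reference group, and s-trans at the carbonyl group on C2. In this class two molecules meet at the saddle point; level, geometries and harmonic frequencies: B3LYP-D3(BJ)/def2-SVP, gas phase; both barriers count from the separated molecules. Zero-point energy is what a molecule's vibrations keep at absolute zero; a barrier takes in its change from starting point to saddle point. With zero-point energy the barrier of this step reads 14.1 kcal/mol, in electronic energy 12.5 kcal/mol: they differ by the correction, +1.6 kcal/mol. 491 steps counted for the class: a median correction of +1.5 kcal/mol, four in five between +1.3 kcal/mol and +1.8 kcal/mol; this step's correction lies inside that range. For a further step of the class: its electronic barrier plus 1.5 kcal/mol, margin 0.3 kcal/mol: enough in at least four of five counted steps. On this step the rule predicts 14.0 kcal/mol, the calculation finds 14.1 kcal/mol, 0.1 kcal/mol away, inside the margin. The def2-SVP basis is too small for the bonds of oxidised sulfur. This step's electronic barrier is better taken from ωB97M-V/def2-TZVP, which on the same geometries gives 23.0 kcal/mol.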